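On seeing `CC(C)/[CH:7]=[S+:6]/[O-:8].c1coc([CH:9]=[CH2:4])n1>>CC(C)[C@@H:7]1[S:6][O:8][C@H:9](c2ncco2)[CH2:4]1`, the forecaster pictured a bent sulfine with C7 and O8 as its two ends, both reaching for the vinyl group of the oxazole. The drawing itself shows what has to happen. C7 and C4 must join, O8 and C9 must join, and S6 ends up in a ring of five atoms between C7 and O8. The isopropyl group stays on C7 and the oxazole ring stays on C9. The step drawn here, read from left to right, is a 1,3-dipolar cycloaddition of a sulfine (a thiocarbonyl oxide) to an alkene. Partner A is `CC(C)/[CH:7]=[S+:6]/[O-:8]`, which bears S6, C7 and O8, and partner B is `[CH2:4]=[CH:9]c1ncco1`, which bears C4 and C9.

The forecaster reasoned that the two new bonds would form to different extents. It thought of C7 as the end of the sulfine with negative character, the end that would attack, but this was probably a mistake, as the negative character of a sulfine lies mainly on its oxygen. The forecaster reasoned that C4, the terminal methylene of the vinyl group, should be the more exposed end of the alkene and the easier one for C7 to reach. The forecaster assumed that conjugation with the oxazole ring would let C9 hold positive character. The forecaster concluded that C7-C4 should be the shorter contact at the transition state and that O8-C9 should stay considerably longer.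

The height of the climb came from a separate line of thought. The forecaster judged sulfines to be moderately reactive and the conjugated alkene to be a decent partner. It thought the isopropyl group would add a small cost. The forecaster inferred a figure for the barrier from these points. Both forming bonds should still be long against their final lengths, and the ring closure should give back plenty of energy. The forecaster concluded that the transition state should lie on the early side of the path.

The optimised structure comes first. At the saddle point the calculation places C7-C4 at 2.05 Å at the transition state, and the forecast of 2.15 Å for C7-C4 is 0.10 Å longer than the calculated value and counts as a hit. The second new bond sits at O8-C9 at 2.58 Å. The forecast of 2.40 Å for O8-C9 is 0.18 Å shorter than the calculated value. The finished ring has C7-C4 at 1.55 Å at the product end of the path and O8-C9 at 1.42 Å.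

A chemist also wants to know how much bonding sits in those two contacts. The bond orders are of Wiberg's kind, in the IAO basis and the charges are IAO charges, at B3LYP-D3(BJ)/def2-SVP. The saddle point carries C7-C4 with a bond order of 0.49 at the transition state and O8-C9 with a bond order of 0.16. Among the bonds the partners bring along are C7-S6 with a bond order of 1.26, C4-C9 with a bond order of 1.44 and S6-O8 with a bond order of 1.20. C7-C4 has covered 48% of the way to its product bond order, and O8-C9 has covered 16% of the way to its product bond order. The two forming bonds have made 32% of their change in bond order on average, with a synchronicity of 0.50 at the transition state. The path has a single stage. Now the place of the saddle point on that path. The blind forecast that the transition state would be early holds: the saddle point is early.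

Energies are the remaining question. The level is M06-2X/def2-TZVP//B3LYP-D3(BJ)/def2-SVP in the gas phase and the energies are given in electronic energy with zero-point energy, unless something else is named; a barrier is counted from the separated molecules. For the step from end to end, the calculation has a reaction energy of -29.0 kcal/mol in electronic energy with zero-point energy between the separate, relaxed molecules of the two sides at M06-2X/def2-TZVP//B3LYP-D3(BJ)/def2-SVP in the gas phase.

The frontier orbitals are the next thing to look at. Partner A offers the HOMO of partner A at -6.7 eV at B3LYP-D3(BJ)/def2-SVP and the LUMO of partner A at -1.9 eV at B3LYP-D3(BJ)/def2-SVP. Partner B offers the HOMO of partner B at -6.4 eV at B3LYP-D3(BJ)/def2-SVP and the LUMO of partner B at -1.3 eV at B3LYP-D3(BJ)/def2-SVP. The gap from the HOMO of partner A to the LUMO of partner B at B3LYP-D3(BJ)/def2-SVP, 5.3 eV, is larger than the gap from the HOMO of partner B to the LUMO of partner A at B3LYP-D3(BJ)/def2-SVP, 4.5 eV. Charge flow between the two molecules comes next. Partner A has taken up 0.03 e of charge at the transition state, and partner B has given up 0.03 e of charge at the transition state.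

Bringing each partner into its saddle-point shape has a price. The electronic distortion energy of partner A at B3LYP-D3(BJ)/def2-SVP in the gas phase, 14.0 kcal/mol, is larger than that of partner B, 9.9 kcal/mol. Against that stands an electronic interaction energy of -21.8 kcal/mol between the two distorted partners at the transition state at B3LYP-D3(BJ)/def2-SVP in the gas phase. The 14.0 kcal/mol of electronic energy to distort partner A, the 9.9 kcal/mol of electronic energy to distort partner B and the electronic interaction energy of -21.8 kcal/mol between them add up to the barrier of 2.1 kcal/mol in electronic energy above the separated molecules at B3LYP-D3(BJ)/def2-SVP in the gas phase.

The climb for the whole step comes out as a barrier of 15.0 kcal/mol in electronic energy with zero-point energy above the separated molecules at M06-2X/def2-TZVP//B3LYP-D3(BJ)/def2-SVP in the gas phase. The blind forecast of 17.0 kcal/mol for the barrier in electronic energy with zero-point energy above the separated molecules at M06-2X/def2-TZVP//B3LYP-D3(BJ)/def2-SVP in the gas phase lies 2.0 kcal/mol over the calculated value and counts as a hit.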